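The forecaster had before it only the drawn structures, the bonds that change, and the setting of the calculation; no computed length, bond order, charge or energy was available to it. The reactants are `C[C:4](N)=[O:6]` and `[H]/N=[CH:7]/[CH2:8][OH:9]`, and the products are `[O:9]=[CH2:8]` and `[H]/N=[CH:7]/[C:4](C)(N)[OH:6]`. Read off these drawings, the new bonds are C7-C4, which forms, and H9-O6, which forms. In exchange C8-C7 breaks and O9-H9 breaks. In the products C8-O9 rises to a double bond, while C4-O6 drops to a single bond. The reacting atoms C4, O6, H9, O9, C8 and C7 make up a ring of six atoms at the transition state.

The forecaster reasoned that C7 would be a poor carrier of negative charge. It pictured the electron pair of the breaking carbon-carbon bond as left on an imine carbon that should offer it no conjugative stabilisation. The forecaster judged C4 to be a weak electrophile, because donation from the amino group should stabilise the amide carbonyl group. It reasoned that this stabilisation would be given up in the tetrahedral product. With both handicaps, the forecaster expected a costly step. Contact between the two reactants was expected to bring little relief. The forecaster argued that a step which costs energy should have its transition state shifted toward the products. The bond C8-C7 was accordingly expected to be strongly stretched there. The forecaster thought that the transfer of H9 would be more advanced than the changes at carbon, because a proton on O6 should activate C4 and the loss of the proton from O9 should drive out the formaldehyde. H9 was therefore expected to sit largely on O6 at the saddle point.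

The energies are electronic energies at B3LYP-D3/TZVP in the gas phase, each side as the set optimised it, each molecule on its own: the energies and the saddle point come from the RGD1 data set, which assigned the saddle point to this reaction with a trained classifier and reports no path followed from it at a DFT level. Ours are the bond orders (Wiberg, IAO basis) and the IAO charges, at B3LYP-D3(BJ)/def2-SVP on the set's geometries.

The geometry of the six-atom ring comes first. For the transferred hydrogen, the optimised saddle point has an H9-O6 distance of 1.02 Å at the transition state, with an O9-H9 distance of 1.57 Å on the other side. On this hydrogen-oxygen contact, the forecast of 1.05 Å for H9-O6 was 0.03 Å too long, which counts as a hit. The carbon skeleton is described by two further distances. The bond to the departing formaldehyde carbon appears as a C8-C7 distance of 2.13 Å. The forecast of 2.15 Å for C8-C7 was 0.02 Å too long, which counts as a hit. The new carbon-carbon contact stands as a C7-C4 distance of 2.21 Å.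

The bond orders put the same four bonds on a common scale. For the hydrogen, H9-O6 has made 78% of its change in bond order, and O9-H9 has made 80% of its change in bond order. For the two bonds at C7, C8-C7 has made 61% of its change in bond order, and C7-C4 has made 34% of its change in bond order. Between the two forming bonds, at the transition state, H9-O6 is further along than C7-C4. Between the two breaking bonds, at the transition state, C8-C7 is less advanced than O9-H9. The two carbonyl positions are given as C8-O9 with a bond order of 1.54 at the transition state and C4-O6 with a bond order of 1.20. Over the whole set, on average the four forming and breaking bonds stand at 63% of their change in bond order, and the analysis assigns a synchronicity of 0.83 at the transition state. As to where the saddle point lies between the two sides, the blind forecast that the transition state would be late holds: the saddle point is late.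

The energies remain. Between the two sides the data set has a reaction energy of 23.4 kcal/mol. The back reaction meets a 35.5 kcal/mol reverse barrier above the separate products. In the forward direction the calculation yields a 58.8 kcal/mol barrier above the separate reactants. Regarding this last quantity, the blind forecast of 62.0 kcal/mol for the barrier was 3.2 kcal/mol too high.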